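The azide `N#CC[N:6]=[N+:9]=[N-:3]` carries a cyanomethyl group on N6, while N3 is its free terminal nitrogen and N9 sits between the two. In the alkyne `COC(=O)[C:5]#[C:2]C(F)(F)F`, C5 bears the methyl ester group and C2 bears the trifluoromethyl group. The product `COC(=O)c1nnn(CC#N)c1C(F)(F)F` is a five-membered ring.

Which bonds must change? N6-C2 forms and N3-C5 forms, so the cyanomethyl group and the trifluoromethyl group end up on neighbouring ring atoms.

How high would one guess the climb to be from the structures alone? The forecaster reasoned that the ester and the trifluoromethyl group both pull electron density out of the triple bond, so that the alkyne should be a strong electrophilic partner. It reasoned that the cyanomethyl group would make the azide a somewhat weaker nucleophile. The forecaster thought that an uncatalysed ring closure of this kind would still cost a good deal. The double activation was expected to bring the cost down, and the two neighbouring groups were expected to push it back up.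

How much energy should be released? The forecaster argued that turning a triple bond and an azide into a triazole with two new sigma bonds should set free a great deal of energy. It expected the neighbouring groups to temper that amount slightly.

Before any energy, the convention: unless something else is named, an energy here is an electronic energy at ωB97M-V/def2-TZVP on geometries from B3LYP-D3(BJ)/def2-SVP in the gas phase, and a barrier is counted from the separated molecules.

For this saddle point the calculation finds a barrier in electronic energy above the separated molecules at ωB97M-V/def2-TZVP//B3LYP-D3(BJ)/def2-SVP in the gas phase that comes to 13.9 kcal/mol. The blind forecast of 18.0 kcal/mol for the barrier in electronic energy above the separated molecules at ωB97M-V/def2-TZVP//B3LYP-D3(BJ)/def2-SVP in the gas phase came out 4.1 kcal/mol too high.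

Across the whole step the computed result is a reaction energy of -77.3 kcal/mol in electronic energy between the separate, relaxed molecules of the two sides at ωB97M-V/def2-TZVP//B3LYP-D3(BJ)/def2-SVP in the gas phase. On that release of energy, the blind forecast of -62.0 kcal/mol for the reaction energy in electronic energy between the separate, relaxed molecules of the two sides at ωB97M-V/def2-TZVP//B3LYP-D3(BJ)/def2-SVP in the gas phase came out 15.3 kcal/mol too high.

What do other levels make of the same geometries? With the saddle point and the minima on both sides kept as optimised at B3LYP-D3(BJ)/def2-SVP, the barrier in electronic energy above the separated molecules in the gas phase comes to 8.0 kcal/mol at B3LYP-D3(BJ)/def2-SVP, 7.7 kcal/mol at B3LYP-D3(BJ)/6-31G(d), 13.0 kcal/mol at B3LYP-D3(BJ)/def2-TZVP and 13.9 kcal/mol at ωB97M-V/def2-TZVP. Against the level of the geometry itself, in electronic energy in the gas phase, the change from B3LYP-D3(BJ)/def2-SVP to B3LYP-D3(BJ)/6-31G(d)//B3LYP-D3(BJ)/def2-SVP moves the barrier, counted from the separated molecules, by 0.4 kcal/mol, which counts as about the same. With the other basis, in electronic energy in the gas phase, the change from B3LYP-D3(BJ)/def2-SVP to B3LYP-D3(BJ)/def2-TZVP//B3LYP-D3(BJ)/def2-SVP raises the barrier, counted from the separated molecules, by 5.0 kcal/mol.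

What does a surrounding medium do to the barrier? Going from the gas phase to a conductor-like polarizable continuum model of toluene at B3LYP-D3(BJ)/def2-SVP, in electronic energy, moves the barrier, counted from the separated molecules, by 0.8 kcal/mol, which counts as about the same. Going from the gas phase to the SMD (solvation model based on density) continuum model of toluene at B3LYP-D3(BJ)/def2-SVP, in electronic energy, moves the barrier, counted from the separated molecules, by 0.1 kcal/mol, which counts as about the same. For acetonitrile, going from the gas phase to a conductor-like polarizable continuum model of acetonitrile at B3LYP-D3(BJ)/def2-SVP, in electronic energy, raises the barrier, counted from the separated molecules, by 1.4 kcal/mol. Going from the gas phase to the SMD (solvation model based on density) continuum model of acetonitrile at B3LYP-D3(BJ)/def2-SVP, in electronic energy, moves the barrier, counted from the separated molecules, by 0.5 kcal/mol, which counts as about the same.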